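`C[C:6]#[N+:1][CH-:2][C:5](Oc1ccccc1)=[CH2:3]`

C6-C3 has to be made in `C[C:6]#[N+:1][CH-:2][C:5](Oc1ccccc1)=[CH2:3]>>C[C:6]1=[N:1][CH:2]=[C:5](Oc2ccccc2)[CH2:3]1`, but which bonds change alongside it, and what margin do I keep on the barrier of a further step of this kind?

The step drawn here, read from left to right, is a 1,5-electrocyclisation of a C-vinyl nitrile ylide.

Start with the open-chain reactant. C6 bears a methyl group and is joined by a triple bond to N1, which carries the formal positive charge. N1 is bonded to C2, a carbon with one hydrogen and the formal negative charge. C2 is bonded to C5, which bears the phenoxy group through its oxygen and is joined by a double bond to C3, a terminal methylene carbon. The new bond, C6-C3, forms between the methyl-bearing carbon and that methylene end. C5-C3 drops to a single bond, and C2-C5 rises to a double bond. C6-N1 is drawn triple in the ylide and double in the product. What is new in the product is a five-membered ring closed by C6-C3, with no formal charge on N1 or C2.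

One level throughout, B3LYP-D3(BJ)/def2-SVP, gas phase, geometries and harmonic frequencies included; in this class one molecule passes through the saddle point; each barrier is taken from the reactant at its lowest located minimum. The zero-point energy is the vibrational energy left at absolute zero; the saddle point's share less the starting point's is added to the electronic barrier. A correction of -0.3 kcal/mol leads from this step's barrier of 13.6 kcal/mol in electronic energy to 13.3 kcal/mol with zero-point energy. Counted over 73 of the class's steps, the correction has a median of -0.5 kcal/mol; the middle four fifths reach from -0.6 kcal/mol to -0.3 kcal/mol; the step told here lies at the upper end of that range. An estimate for a further step of the class: its electronic barrier with 0.5 kcal/mol taken off, give or take 0.2 kcal/mol; at least four counted steps in five bear that out. Here: 13.1 kcal/mol with the median correction, 13.3 kcal/mol by the calculation: 0.2 kcal/mol apart, inside the margin.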